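The ring in which the bonds change has six atoms at the saddle point of `CC(=O)O/[CH:4]=[CH:2]/[CH:1]=[CH2:9].C[C:8](c1ccco1)=[S:7]>>CC(=O)O[C@@H:4]1[CH:2]=[CH:1][CH2:9][C@:8](C)(c2ccco2)[S:7]1`: C9, C1, C2, C4, S7 and C8, in that order around, and the shape of this transition state is endo. As drawn, from left to right, this step is a hetero-Diels-Alder reaction of a diene with a thiocarbonyl compound.

Which bonds change can be read off the drawing. Two bonds form: C9-C8 and C4-S7. The methylene end of the diene, C9, joins the thiocarbonyl carbon C8, which carries a methyl group and the furan ring. The sulfur S7 joins C4, the carbon that bears the acetoxy group. C1-C2 rises to a double bond. C9-C1 and C2-C4 drop to single bonds, and C8-S7 drops to a single bond as well.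

Where do the structures of this step come from? The saddle point and the minima on both sides were optimised at B3LYP-D3(BJ)/def2-SVP in gas phase, and every other level named here is a single point on those geometries.

How high is the barrier on these structures? One convention comes first: unless something else is named, barriers are counted from the separated molecules and given in electronic energy, in the gas phase, at B3LYP-D3(BJ)/def2-SVP. The calculation arrives at a 7.9 kcal/mol barrier in electronic energy above the separated molecules at B3LYP-D3(BJ)/def2-SVP in the gas phase.

What do the single points give for this saddle point? The first of them returns a 21.5 kcal/mol barrier in electronic energy above the separated molecules at B3LYP/6-31G(d)//B3LYP-D3(BJ)/def2-SVP in the gas phase. The second yields an 11.5 kcal/mol barrier in electronic energy above the separated molecules at B3LYP-D3(BJ)/def2-TZVP//B3LYP-D3(BJ)/def2-SVP in the gas phase. The third comes out with a 14.1 kcal/mol barrier in electronic energy above the separated molecules at ωB97X-D/6-311+G(d,p)//B3LYP-D3(BJ)/def2-SVP in the gas phase. The fourth closes the series with a 15.8 kcal/mol barrier in electronic energy above the separated molecules at ωB97X-D/def2-TZVP//B3LYP-D3(BJ)/def2-SVP in the gas phase.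

What energy separates the two sides of the step? The optimised minima carry a reaction energy of -29.8 kcal/mol in electronic energy between the separate, relaxed molecules of the two sides at B3LYP-D3(BJ)/def2-SVP in the gas phase. The first single point returns a reaction energy of -14.6 kcal/mol in electronic energy between the separate, relaxed molecules of the two sides at B3LYP/6-31G(d)//B3LYP-D3(BJ)/def2-SVP in the gas phase. The second yields a reaction energy of -23.6 kcal/mol in electronic energy between the separate, relaxed molecules of the two sides at B3LYP-D3(BJ)/def2-TZVP//B3LYP-D3(BJ)/def2-SVP in the gas phase. The third comes out with a reaction energy of -32.6 kcal/mol in electronic energy between the separate, relaxed molecules of the two sides at ωB97X-D/6-311+G(d,p)//B3LYP-D3(BJ)/def2-SVP in the gas phase. The fourth closes the series with a reaction energy of -30.7 kcal/mol in electronic energy between the separate, relaxed molecules of the two sides at ωB97X-D/def2-TZVP//B3LYP-D3(BJ)/def2-SVP in the gas phase.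

How far does each single-point barrier stand from the barrier on the level of the geometry? For the first single point, set against B3LYP-D3(BJ)/def2-SVP, B3LYP/6-31G(d)//B3LYP-D3(BJ)/def2-SVP raises the barrier, counted from the separated molecules, by 13.6 kcal/mol; both barriers are in electronic energy in the gas phase. For the second, set against B3LYP-D3(BJ)/def2-SVP, B3LYP-D3(BJ)/def2-TZVP//B3LYP-D3(BJ)/def2-SVP raises the barrier, counted from the separated molecules, by 3.6 kcal/mol; both barriers are in electronic energy in the gas phase. For the third, set against B3LYP-D3(BJ)/def2-SVP, ωB97X-D/6-311+G(d,p)//B3LYP-D3(BJ)/def2-SVP raises the barrier, counted from the separated molecules, by 6.2 kcal/mol; both barriers are in electronic energy in the gas phase. For the fourth, set against B3LYP-D3(BJ)/def2-SVP, ωB97X-D/def2-TZVP//B3LYP-D3(BJ)/def2-SVP raises the barrier, counted from the separated molecules, by 7.9 kcal/mol; both barriers are in electronic energy in the gas phase.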